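Bonds to change, read off `C[CH:7]=[C:3]=O.C1CCC(C[CH:5]=[O:1])C1>>C[C@@H:7]1[C:3](=O)[O:1][C@@H:5]1CC1CCCC1`: C7-C5 forms, C3-O1 forms, C7-C3 drops to a single bond, and C5-O1 drops to a single bond. The step drawn here, read from left to right, is a [2+2] cycloaddition of a ketene with a carbonyl compound to a beta-lactone.

Note to self, so I can rebuild this from the drawing. Start with the ketene. Its cumulated unit runs from C7 to C3 and then to an oxygen that carries no label. C3 has two double bonds and no hydrogen, so it bears nothing beyond C7 and that oxygen. C7 carries a methyl group and one hydrogen. That methyl is the ketene's one substituent, and it sits directly on a reacting atom.

Now the aldehyde. C5 is the aldehyde carbon, double-bonded to O1, and it carries one hydrogen and a methylene group. O1 has no other neighbour. The methylene links C5 to a cyclopentane ring of five carbons, so the ring stands one atom away from C5. Neither the methylene nor any ring carbon appears among the bonds that change.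

The pairing is worth writing out, since it is easy to swap. The ketene's C7 goes to the aldehyde's carbon C5, and the ketene's C3 goes to the aldehyde's oxygen O1. Carbon meets carbon on one side, carbon meets oxygen on the other.

In the product, C7, C3, O1 and C5 make up a four-membered ring. C3 is now bonded to C7 and O1 and keeps its double bond to the unlabelled oxygen, so that carbonyl group is part of the ring. C5 holds O1, C7, its hydrogen and the methylene group. C7 holds C3, C5, its hydrogen and the methyl group. The methyl group and the cyclopentylmethyl group therefore stand on neighbouring ring carbons. All atoms of both partners end up in the one product, and formal charges appear on neither side. C5 and C7 are both drawn with a defined configuration.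

How far a bond has come means the share that it has made of its change in Wiberg bond order between the path's two ends; energies are electronic, at B3LYP-D3(BJ)/def2-SVP, in the gas phase, counted from the complex of the two partners. This step's barrier is 26.2 kcal/mol and its reaction energy -26.1 kcal/mol. At the saddle point C7-C5 measures 2.35 Å (bond order 0.29) and C3-O1 measures 1.77 Å (bond order 0.45). 36%: so far, on the mean, the two forming bonds have come at the saddle point; over 342 steps of the class, computed alike, the median is 34%, and the middle eight tenths run from 29% to 41%: this step lies inside that span. Up to a reaction energy of -30.7 kcal/mol, their median, these steps make up the more downhill half, with saddle points at a median of 32%; the other half at 36%: 4 points apart, the more downhill half the less far along, but step by step the tie is weak (a correlation of +0.33 between reaction energy and progress; under +0.50): in this class the two halves do not part clearly; this step is of the less downhill half. Three classes, computed alike and ordered by their median reaction energies, each with that median and, behind it, the median of how far the bonds have come at its saddle points: a 1,3-dipolar cycloaddition of an azide to an alkyne, 145 steps: -66.6 kcal/mol, 22%; this step's class, 342 steps: -30.7 kcal/mol, 34%; a four-electron ring opening of a 1-azetine, 284 steps: -6.2 kcal/mol, 46%. Within 7 points of the median of this step's class: there lie eight of ten or more of its steps, and so much a next step of the class has to allow for.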